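On seeing the two structures, the forecaster thought of an insertion through four centres, in which the double bond of one imine would enter a single bond of the other molecule. The drawn reaction is `C[N:6]=[CH2:9].C/N=[CH:7]/[CH:5]=O>>C/N=[CH:7]/[CH2:9][N:6](C)[CH:5]=O`. Partner A is `C/N=[CH:7]/[CH:5]=O`, which bears C5 and C7, and partner B is `[CH2:9]=[N:6]C`, which bears N6 and C9. As drawn, C9-C7 forms, N6-C5 forms and C5-C7 breaks, and the formyl group ends up on nitrogen where it had been on carbon. The reacting atoms C5, C7, C9 and N6 make up a ring of four atoms at the transition state.

The forecaster reasoned that N6 should act as the nucleophilic end of the small imine and that C5 should be its electrophilic counterpart. It thought C7 a poor nucleophile, since the electrons for the new bond to C9 would have to come from the breaking bond. A four-membered array of this kind was expected to be orbitally disfavoured, and the forecaster judged that the formyl oxygen could relieve this only in part. The barrier was therefore expected to be high, though the forecaster argued that the attack of nitrogen on the carbonyl carbon and the amide-type bond of the product should bring it down somewhat. For the geometry, the forecaster pictured a breaking bond that would be stretched but not yet severed, and it expected the forming carbon-carbon bond to be still long. The forecaster inferred from an expected release of energy along the reaction that the transition state should lie near the middle of the path.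

The discussion of the computed saddle point can begin with the geometry, bond by bond. The forming carbon-carbon contact comes out with C9-C7 at 2.06 Å at the transition state, against C9-C7 at 1.51 Å at the product end of the path. On this distance, the blind forecast of 2.15 Å for C9-C7 at the transition state is 0.09 Å longer than the calculated value and counts as a hit. The bond that has to give way starts with C5-C7 at 1.49 Å at the reactant end of the path, and the optimised saddle point has C5-C7 at 1.82 Å at the transition state. The forecast of 1.95 Å for C5-C7 is 0.13 Å longer than the calculated value and counts as a hit. The third changing bond of the ring is the one from nitrogen to the formyl carbon, for which the calculation finds N6-C5 at 1.60 Å and N6-C5 at 1.37 Å at the product end of the path.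

Lengths alone leave open how far each bond has come, and for that question a convention is needed: bond orders are Wiberg bond orders in the IAO basis and charges are IAO charges, at B3LYP-D3(BJ)/def2-SVP. In these terms the four-membered ring shows a bond order of 0.35 for C9-C7 at the transition state, a bond order of 0.71 for N6-C5 and a bond order of 0.57 for C5-C7. The fourth side of the ring, the bond within partner B, has a bond order of 1.36 for C9-N6. Expressed as shares of the whole change, C9-C7 stands at 35% of its change in bond order, and N6-C5 stands at 56% of its change in bond order. For the breaking bond, C5-C7 stands at 44% of its change in bond order. Across the set, the three forming and breaking bonds have made 45% of their change in bond order on average. The same analysis yields a synchronicity of 0.88 at the transition state, and along the path the bonds change in one stage. As to where the saddle point lies on the path, the blind forecast that the transition state would be central holds: the transition state is central.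

What remains is the energy, and here the convention has to be stated: unless something else is named, an energy here is an electronic energy at ωB97M-V/def2-TZVP on geometries from B3LYP-D3(BJ)/def2-SVP in the gas phase, and a barrier is counted from the complex of the two partners. A decomposition is available from the separated molecules: the 44.2 kcal/mol of electronic energy to distort partner A, the 8.8 kcal/mol of electronic energy to distort partner B and the electronic interaction energy of 1.5 kcal/mol between them add up to the barrier of 54.5 kcal/mol in electronic energy above the separated molecules at B3LYP-D3(BJ)/def2-SVP in the gas phase. Between the two ends, the path has a reaction energy of -34.4 kcal/mol in electronic energy between the minima at the two ends of the path at ωB97M-V/def2-TZVP//B3LYP-D3(BJ)/def2-SVP in the gas phase. Counted from the complex, the computed profile has a barrier in electronic energy above the complex of the two partners at ωB97M-V/def2-TZVP//B3LYP-D3(BJ)/def2-SVP in the gas phase that comes to 63.9 kcal/mol. For this quantity, the blind forecast of 36.0 kcal/mol for the barrier in electronic energy above the complex of the two partners at ωB97M-V/def2-TZVP//B3LYP-D3(BJ)/def2-SVP in the gas phase lies 27.9 kcal/mol under the calculated value.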